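I start from the drawing alone: `O[O-:4].C[N+:2](C)(C)[CH2:8]c1ccc(F)cc1>>O[O:4][CH2:8]c1ccc(F)cc1.C[N:2](C)C`. The forecaster's first thought was that O4 would reach C8 from the side opposite N2. As drawn, from left to right, this step is a bimolecular nucleophilic substitution at an onium salt by an anion. Partner A is `[O-:4]O`, which bears O4, and partner B is `C[N+:2](C)(C)[CH2:8]c1ccc(F)cc1`, which bears N2 and C8.

I read the drawing before anything else. O4 carries the formal negative charge. It is bonded to a second oxygen, and that oxygen carries the hydrogen. N2 carries the formal positive charge and three methyl groups. C8 is a methylene between N2 and the ring. The ring is a six-membered one with fluorine at its para position. O4-C8 forms. C8-N2 breaks. Neither product has a formal charge. That is all the drawing gives me.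

Now I retrace the forecast, one reason at a time. The forecaster reasoned that C8-N2 would lengthen as O4-C8 formed. It reasoned that the oxygen next to O4 would make O4 a stronger attacker than its basicity alone would suggest. It thought the ring should steady the partial positive character at C8. The forecaster expected the para fluorine to be a weak perturbation. It argued that a neutral amine should be a good leaving group because no negative charge would have to be created on it. The forecaster reasoned from these features to a single figure for the barrier.

The geometry came next. The forecaster expected both partial bonds to be stretched at the saddle point. It reasoned that C8-N2 should be the longer of the two, because that bond would start long and the small oxygen would have to approach closely to bond. The forecaster judged that the transition state would be central.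

I leave the forecast there and turn to the calculation, one question at a time. Energy needs its terms settled. The level is ωB97M-V/def2-TZVP//B3LYP-D3(BJ)/ma-def2-SVP (with p functions on hydrogen) in a conductor-like polarizable continuum model of acetonitrile, the energies are given in electronic energy and a barrier is counted from the complex of the two partners, unless something else is named; the geometries were optimised in that medium too.

How high is the climb? The climb comes out as a 21.8 kcal/mol barrier in electronic energy above the complex of the two partners at ωB97M-V/def2-TZVP//B3LYP-D3(BJ)/ma-def2-SVP (with p functions on hydrogen) in a conductor-like polarizable continuum model of acetonitrile. The blind forecast of 17.0 kcal/mol for the barrier in electronic energy above the complex of the two partners at ωB97M-V/def2-TZVP//B3LYP-D3(BJ)/ma-def2-SVP (with p functions on hydrogen) in a conductor-like polarizable continuum model of acetonitrile turned out 4.8 kcal/mol too low. Next comes a reaction energy that comes to -16.7 kcal/mol in electronic energy between the minima at the two ends of the path at ωB97M-V/def2-TZVP//B3LYP-D3(BJ)/ma-def2-SVP (with p functions on hydrogen) in a conductor-like polarizable continuum model of acetonitrile.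

Now the saddle point itself. The calculation locates it with a single imaginary frequency of 456i cm-1. I take the breaking bond now. The path opens with C8-N2 measuring 1.53 Å at the reactant end of the path. The optimised saddle point has C8-N2 measuring 2.01 Å at the transition state. The forecast of 2.15 Å for C8-N2 turned out 0.14 Å too long, which counts as a hit.

I move to the forming bond. The path closes with O4-C8 measuring 1.43 Å at the product end of the path. The saddle point has O4-C8 measuring 2.15 Å at the transition state. The forecast of 2.05 Å for O4-C8 turned out 0.10 Å too short, which counts as a hit. But the guess that C8-N2 would be the longer of the two partial bonds does not hold: O4-C8 is the longer.

Which orbitals face each other? The gap from the HOMO of partner B to the LUMO of partner A at B3LYP-D3(BJ)/ma-def2-SVP (with p functions on hydrogen), 8.8 eV, is larger than the gap from the HOMO of partner A to the LUMO of partner B at B3LYP-D3(BJ)/ma-def2-SVP (with p functions on hydrogen), 3.6 eV.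

I fix my terms for the next two questions: charges are IAO charges and bond orders are Wiberg bond orders in the IAO basis, at B3LYP-D3(BJ)/ma-def2-SVP (with p functions on hydrogen).

Where does the charge go? I set -0.77 e on O4 at the reactant end of the path beside -0.61 e on O4 at the transition state. At C8 I pair -0.16 e on C8 at the reactant end of the path with -0.07 e on C8 at the transition state. At N2 I pair 0.08 e on N2 at the reactant end of the path with -0.07 e on N2 at the transition state. Between the two molecules, partner A has given up 0.29 e of charge at the transition state, and partner B has taken up 0.29 e of charge at the transition state.

How far has each bond come? The computed structure has O4-C8 with a bond order of 0.29 at the transition state and C8-N2 with a bond order of 0.45. O4-C8 has covered 30% of the way to its product bond order, and C8-N2 has covered 50% of the way to its product bond order. On average the two forming and breaking bonds stand at 40% of their change in bond order. The blind forecast that the transition state would be central holds: this is a central transition state.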